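What has to happen to the bonds across `C[S@H+:7][Si-:1](c1ccco1)c1ccco1>>C[S:7][SiH:1](c1ccco1)c1ccco1`, and how far does the barrier of this step depend on the level of calculation?

Si1-H7 forms and S7-H7 breaks: those are the two bonds drawn as changing, and H7 is the atom they share. As drawn, from left to right, this step is a shift of a hydrogen from sulfur to silicon in the Lewis adduct of a silylene with a single thiol molecule, the second half of the insertion into the S-H bond, computed in the gas phase.

Start by reading the left side. S7 carries three bonds, to a methyl carbon, to H7 and to Si1, and it bears a formal positive charge. Si1 also carries three bonds, to S7 and to two furan rings, and it bears a formal negative charge. Each furan is a five-membered ring with one oxygen, and each is joined to Si1 through the ring carbon next to that oxygen. The two formal charges stand on neighbouring atoms, and the adduct as a whole is neutral. On the right, Si1 bears the former H7 as its fourth substituent, S7 has two bonds, to the methyl carbon and to Si1, and both atoms are now formally neutral.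

On geometries from B3LYP-D3(BJ)/def2-SVP throughout: electronic energies in the gas phase, with barriers from the reactant at its lowest located minimum. 18.4 kcal/mol at B3LYP-D3(BJ)/def2-SVP, 18.1 kcal/mol at B3LYP-D3(BJ)/def2-TZVP: this step's barrier moves by -0.3 kcal/mol between the two. The moves of 141 steps computed alike in its class have the median +1.1 kcal/mol; between +0.3 kcal/mol and +1.5 kcal/mol fall eight of ten moves: this step lies under the lower end of that span. Take the barrier at B3LYP-D3(BJ)/def2-SVP of a next step computed alike and add the median of its class; the barrier at B3LYP-D3(BJ)/def2-TZVP should lie within 0.8 kcal/mol of that: no fewer than eight of ten counted steps lay within the allowance. If nothing is added, this step's barrier at B3LYP-D3(BJ)/def2-SVP is 0.3 kcal/mol off the one at B3LYP-D3(BJ)/def2-TZVP; the sum with the median, 19.5 kcal/mol, is 1.4 kcal/mol off, outside the allowance; on this step the median added makes the miss larger, not smaller. This step is one of the 141 steps counted.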